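How do fluoroketene and butanal end up as a four-membered ring, and how high is the barrier of that step?

Let us begin with what has to be made and broken in `O=[C:2]=[CH:4]F.CCC[CH:6]=[O:7]>>CCC[C@H:6]1[C@H:4](F)[C:2](=O)[O:7]1`. C4-C6 forms, and C2-O7 forms as well. C4-C2 drops to a single bond, and C6-O7 drops to a single bond. Nothing breaks outright: each of the two old double bonds remains as a single bond. All four changes belong to the same step.

Take the partners one at a time. In `O=[C:2]=[CH:4]F`, C2 is the central carbon of the ketene: it has two neighbours, its own oxygen on one side and C4 on the other, with a double bond to each. C4 bears the fluorine and one hydrogen. In `CCC[CH:6]=[O:7]`, C6 is the aldehyde carbon; it bears one hydrogen and the propyl chain, and O7 is double-bonded to it. So the ketene brings a carbon-carbon double bond and the aldehyde a carbon-oxygen double bond, and these are the two bonds whose order changes.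

Now follow the atoms into `CCC[C@H:6]1[C@H:4](F)[C:2](=O)[O:7]1`. C4-C6 forms the link between the two carbon skeletons. C2-O7 closes the ring, which counts four atoms: C2, C4, C6 and O7. C2 keeps the double bond to its own oxygen and now carries single bonds to C4 and O7, so it is the carbonyl carbon of a cyclic ester. C4 now has four single bonds, to fluorine, hydrogen, C2 and C6. C6 likewise has four single bonds, to the propyl chain, hydrogen, O7 and C4. Both C4 and C6 are stereocentres in the product as drawn. Every atom of the two partners reappears in the product, so this is a plain addition.

No structure was relaxed in a solvent: each number there rests on single points at the gas-phase geometries and is set against the gas phase; energies are electronic, at B3LYP-D3(BJ)/def2-SVP, the barrier counted from the complex of the two partners; 0.5 kcal/mol or less counts as about the same.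

The calculation gives this step a barrier of 15.4 kcal/mol in the gas phase.

The propyl chain on C6 is unchanged from reactant to product.

With the conductor-like model, acetonitrile lowers the barrier by 2.3 kcal/mol; toluene lowers it by 1.1 kcal/mol.

With SMD, acetonitrile lowers the barrier by 3.0 kcal/mol; toluene lowers it by 1.5 kcal/mol.

The two continuum models part most for acetonitrile: SMD gives a barrier 0.7 kcal/mol lower than the conductor-like model.

The fluorine stays bonded to C4 from reactant to product.

Charges are IAO charges.

The labelled atoms are C2, the central ketene carbon; C4, the carbon bearing fluorine; C6, the aldehyde carbon; and O7, the aldehyde oxygen: at them C4-C6 forms, C2-O7 forms, C4-C2 drops to a single bond and C6-O7 drops to a single bond.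

The labelled atoms bear about as much charge, whatever its sign, at the transition state as at the reactant end of the path.

In every 100 steps computed alike whose labelled atoms bear about as much charge, signs aside, at the transition state, acetonitrile in the conductor-like model lowers the barrier in 51, raises it in 16 and leaves it about the same in 33: this step belongs to the 51 with the lower barrier; in SMD acetonitrile lowers this step's barrier.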